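The question is what each molecule brings to the step `Clc1cccc([N:4]=[N+:5]=[N-:6])c1.CS(=O)(=O)[C:2]#[N:1]>>CS(=O)(=O)[c:2]1[n:4](-c2cccc(Cl)c2)[n:5][n:6][n:1]1`, and which bonds are new on its product side. Next to the reacting atoms stand two groups: N4 carries a phenyl ring with a chlorine atom meta to the azide, and C2 carries the sulfur of a methylsulfonyl group. One reactant, `[N-:6]=[N+:5]=[N:4]c1cccc(Cl)c1`, is an aryl azide, a chain of N4, N5 and N6 drawn with a formal positive charge on N5 and a formal negative charge on N6. The other reactant, `CS(=O)(=O)[C:2]#[N:1]`, is a sulfonyl cyanide: its sulfur holds two doubly bonded oxygen atoms, a methyl group and C2, and C2 is triple-bonded to N1. As drawn, from left to right, this step is a 1,3-dipolar cycloaddition of an organic azide to a cyano group. The product, `CS(=O)(=O)[c:2]1[n:1][n:6][n:5][n:4]1-c1cccc(Cl)c1`, is one neutral molecule that keeps every atom of both reactants. It holds a five-membered ring of one carbon and four nitrogen atoms. Two bonds are new: N4-C2 forms between the aryl-bearing nitrogen of the azide and the cyano carbon, and N6-N1 forms between the negatively charged end of the azide and the cyano nitrogen. None of the drawn bonds is gone. In the product, N4 has the aryl carbon, N5 and C2 as neighbours; C2 has the sulfur, N1 and N4; N1 has C2 and N6; N6 has N1 and N5. None of these four reacting atoms bears a hydrogen on either side of the step. One set of geometries, optimised at B3LYP-D3(BJ)/def2-SVP, serves both levels; reaction energies are differences between the separate, relaxed molecules of the two sides; all energies are electronic energies in the gas phase. This step's reaction energy is -30.1 kcal/mol at B3LYP/def2-SVP and -38.2 kcal/mol at B3LYP-D3(BJ)/def2-SVP; the shift is -8.1 kcal/mol. For this class (31 counted steps), the shift has its median at -6.8 kcal/mol; -8.5 kcal/mol to -5.7 kcal/mol holds eight of ten; among those counted, this step lies inside that span. Given a further step of the class, take 6.8 kcal/mol off the value at B3LYP/def2-SVP, and the result estimates that step's reaction energy at B3LYP-D3(BJ)/def2-SVP, give or take 1.7 kcal/mol (how far that span reaches from its median); it is the shift's spread that the margin measures: how near either level comes to the true value is another matter. This step by the rule: -30.1 kcal/mol less 6.8 kcal/mol comes to -36.9 kcal/mol; the value computed at B3LYP-D3(BJ)/def2-SVP is -38.2 kcal/mol, 1.3 kcal/mol away, inside the margin; if the 6.8 kcal/mol is left out, the gap comes to 8.1 kcal/mol.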